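The groups on and next to the reacting atoms can be read straight from the reaction as drawn, `C[C:9]1=[C:4](Oc2ccccc2)[CH2:7][C:8](=O)[O:1][CH2:3]1>>C[C:9]([C:4](Oc1ccccc1)=[CH2:7])=[CH2:3].O=[C:8]=[O:1]`. The step drawn here, read from left to right, is a retro-hetero-Diels-Alder loss of carbon dioxide from a 3,6-dihydro-2-pyranone to a diene.

The reactant `C[C:9]1=[C:4](Oc2ccccc2)[CH2:7][C:8](=O)[O:1][CH2:3]1` is a six-membered ring of five carbon atoms and one oxygen atom. Going round it from the oxygen, the ring runs O1, C8, C7, C4, C9, C3 and back to O1. C8 is the carbonyl carbon: it carries an oxygen outside the ring by a double bond and is singly bonded to O1 and to C7. C7 is a methylene carbon between C8 and C4, and C3 is a methylene carbon between O1 and C9. C4 bears a phenoxy group, whose oxygen links it to an unsubstituted benzene ring. C9 bears a methyl group. C4 and C9 are joined by the one carbon-carbon double bond of the ring, so each end of that double bond carries one substituent, while C7 and C3 carry only hydrogen atoms beyond their ring neighbours.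

Two bonds break in this step, C7-C8 and C3-O1, both of them single bonds of the ring, and they flank the O1-C8 bond. C8 and O1 stay bonded to each other and leave with the carbonyl oxygen as carbon dioxide, `O=[C:8]=[O:1]`. In that molecule O1-C8 rises to a double bond. The other four ring atoms stay linked as an open chain, C7, C4, C9, C3, which is the diene `[CH2:3]=[C:9](C)[C:4](=[CH2:7])Oc1ccccc1`. In the diene C7-C4 rises to a double bond, C9-C3 rises to a double bond, and C4-C9 drops to a single bond. C7 and C3 are now its two methylene ends, and C4 and C9 are its two inner carbons. The phenoxy group stays on C4 and the methyl group stays on C9, both unchanged. No hydrogen atom moves. No bond forms between atoms that were apart in the reactant: each change is either a break or a change of bond order, and one molecule gives two.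

At B3LYP-D3(BJ)/def2-SVP in the gas phase: electronic energies, counted from the minimum at the reactant end of the path; a bond's progress is the share made of its change in Wiberg bond order between the path's two ends. This step's barrier is 32.4 kcal/mol and its reaction energy +0.2 kcal/mol. The saddle point has C7-C8 at 1.67 Å (bond order 0.74) and C3-O1 at 2.20 Å (bond order 0.27). The 409 steps of its class, computed alike, have a median of 53% for how far the two breaking bonds have come at the saddle point, and eight of ten lie between 50% and 56%; here it is 47% on the mean: this step lies under the lower end of that span. Of these steps the half with a reaction energy of -0.4 kcal/mol or under has its saddle points at a median of 53%, the other half at 54%: within a point of each other: in this class the two halves do not part; this step is of the half with the higher reaction energies. Three classes computed alike, in the order of their median reaction energies, each with that median and with the median of how far the bonds have come at its saddle points: 158 steps of the kind a 1,3-dipolar cycloaddition of an azimine to an alkyne: -51.5 kcal/mol, 30%; 415 steps of the kind a 1,3-dipolar cycloaddition of a nitrone to an alkene: -20.9 kcal/mol, 39%; this step's own class, 409 steps: -0.4 kcal/mol, 53%. Over the steps of this step's class the bond in C7-C8's place is the further along at the saddle point in 0 of every 100, the one in C3-O1's place in 100; in 0 the two are level or no call can be made; in this step C3-O1 is the further along. A next step of this step's class has 3 points to allow for around the class's median: eight of ten or more of its steps keep within that.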